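What should happen in `[H]/N=[CH:7]\[C:8](C)(C)[NH:1][NH:2]N>>C[C:8](C)=[NH:1].[H]/N=[CH:7]\[NH:2]N`? The forecaster thought of a single shift that would carry C7 from C8 to N2 and would open the N1-N2 bond in the same event.

The drawn structures give the frame for that thought. The reactant is an open chain, and neither side of the reaction holds a ring. C8 carries two methyl groups, the imine carbon C7 and the nitrogen N1. N1 is joined to N2, and N2 carries a terminal amino group. C7 bears one hydrogen and a double bond to an imine nitrogen, and that imine group stays on C7 in the drawn product. The two products are `C[C:8](C)=[NH:1]`, which holds C8 and N1, and `[H]/N=[CH:7]\[NH:2]N`, which holds C7 and N2. Comparing the two sides gives the list of changes: N2-C7 forms, C8-C7 breaks and N1-N2 breaks, while C8-N1 rises to a double bond. N1 keeps its hydrogen, and the amino group stays on N2.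

The forecaster reasoned that C7 would bridge the carbon it was leaving and the nitrogen it was joining. It assumed that bond breaking and bond making at C7 would run together through that bridge. The forecaster concluded that the transition state should be central. It expected the breaking C8-C7 bond to be stretched at that point and the forming N2-C7 bond to be still long. The forecaster argued that one event with no charged leaving group would have to pay for a broken carbon-carbon bond and a broken nitrogen-nitrogen bond at once.

The calculation takes these questions in turn, beginning with the geometry. At the transition state the reacting atoms C7, C8, N1 and N2 form a ring of four atoms. How long are the changing bonds there? The link that holds C7 to the chain begins with a C8-C7 distance of 1.53 Å at the reactant end of the path. The optimised saddle point has a C8-C7 distance of 1.70 Å at the transition state. The forecast of 2.15 Å for C8-C7 came out 0.45 Å too long. The new contact on the nitrogen side appears in the same structure, with an N2-C7 distance of 1.57 Å. The forecast of 1.95 Å for N2-C7 came out 0.38 Å too long. For comparison, the path closes with an N2-C7 distance of 1.37 Å at the product end of the path. For N1-N2 the computed path gives an N1-N2 distance of 1.41 Å at the reactant end of the path and an N1-N2 distance of 1.93 Å at the transition state.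

Distances are one measure of change, and bond orders are another. For what comes next, by bond order is meant the Wiberg bond order in the IAO basis, by charge the IAO charge. The saddle point carries an N2-C7 bond order of 0.76 at the transition state, a C8-C7 bond order of 0.70 and an N1-N2 bond order of 0.53. For the link between C8 and N1 the figure is a C8-N1 bond order of 1.14. The bond order of N1-N2 at the transition state, 0.53, is smaller than that of C8-C7, 0.70.

How far has each bond travelled at the saddle point? N2-C7 has covered 64% of the way to its product bond order at the transition state. C8-C7 has covered 26% of the way to its product bond order. N1-N2 has covered 48% of the way to its product bond order. On average the three forming and breaking bonds stand at 46% of their change in bond order, with a synchronicity of 0.79 at the transition state. The blind forecast that the transition state would be central holds: the saddle point is central. At the transition state, N2-C7 is further along than C8-C7, and N1-N2 is further along than C8-C7 at the transition state. Along the path C8-C7 lags behind N2-C7. The path runs in one stage.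

Where does the charge sit on the four reacting atoms? The nitrogen that receives C7 has -0.23 e on N2 at the reactant end of the path and -0.11 e on N2 at the transition state. Its neighbour has -0.33 e on N1 at the reactant end of the path and -0.35 e on N1 at the transition state. The migrating carbon has 0.05 e on C7 at the reactant end of the path and 0.10 e on C7 at the transition state. The carbon it leaves has 0.12 e on C8 at the reactant end of the path and 0.08 e on C8 at the transition state.

What remains is the energy of the step. For these figures, barriers are counted from the minimum at the reactant end of the path; unless something else is named they are given in electronic energy, in the gas phase, at B3LYP-D3(BJ)/def2-SVP. The step as a whole has a reaction energy in electronic energy between the minima at the two ends of the path at B3LYP-D3(BJ)/def2-SVP in the gas phase that comes to -22.7 kcal/mol. The climb to the saddle point is a 63.6 kcal/mol barrier in electronic energy above the minimum at the reactant end of the path at B3LYP-D3(BJ)/def2-SVP in the gas phase. The blind forecast of 42.0 kcal/mol for the barrier in electronic energy above the minimum at the reactant end of the path at B3LYP-D3(BJ)/def2-SVP in the gas phase came out 21.6 kcal/mol too low.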